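Student: One saddle point seems to carry several barriers; which number is the barrier of this step?

Tutor: Start with the drawing: `CCC(=O)[N-:6][N+:5](C)=[CH2:9].CC(=O)[C:7]#[CH:3]>>CCC(=O)[N:6]1[N:5](C)[CH2:9][C:7](C(C)=O)=[CH:3]1`. In the left-hand molecule, N6 has a negative formal charge and a propanoyl group, while N5 has a positive formal charge and a methyl group and is double-bonded to the methylene carbon C9. In the alkyne, C7 bears an acetyl group and C3 bears one hydrogen. On the right, C9-C7 and N6-C3 are new bonds. C9-N5 drops to a single bond and C7-C3 drops to a double bond. The product contains a five-membered ring with two adjacent nitrogens.

The step drawn here, read from left to right, is a 1,3-dipolar cycloaddition of an azomethine imine to an alkyne.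

How high is the saddle point? And how does its height depend on the kind of energy and on the starting point of the count?

For the reference value, the level is ωB97M-V/def2-TZVP//B3LYP-D3(BJ)/def2-SVP in the gas phase, the energies are given in electronic energy and a barrier is counted from the separated molecules, unless something else is named. The calculation finds a 7.6 kcal/mol barrier in electronic energy above the separated molecules at ωB97M-V/def2-TZVP//B3LYP-D3(BJ)/def2-SVP in the gas phase.

Next in line is zero-point energy, with an 8.7 kcal/mol barrier in electronic energy with zero-point energy above the separated molecules at ωB97M-V/def2-TZVP//B3LYP-D3(BJ)/def2-SVP in the gas phase.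

The enthalpy of activation is the difference in enthalpy between the transition state and the reactants. For this step the value is an 8.4 kcal/mol barrier in enthalpy above the separated molecules at ωB97M-V/def2-TZVP//B3LYP-D3(BJ)/def2-SVP in the gas phase.

Free energy brings a 21.4 kcal/mol barrier in free energy (harmonic, 1 atm) above the separated molecules at ωB97M-V/def2-TZVP//B3LYP-D3(BJ)/def2-SVP in the gas phase. Treating the low modes after Grimme gives a 22.2 kcal/mol barrier in free energy (low modes after Grimme, 1 atm) above the separated molecules at ωB97M-V/def2-TZVP//B3LYP-D3(BJ)/def2-SVP in the gas phase. With the standard state changed, the harmonic treatment gives a 19.6 kcal/mol barrier in free energy (harmonic, 1 M) above the separated molecules at ωB97M-V/def2-TZVP//B3LYP-D3(BJ)/def2-SVP in the gas phase. Its counterpart with Grimme's low modes is a 20.3 kcal/mol barrier in free energy (low modes after Grimme, 1 M) above the separated molecules at ωB97M-V/def2-TZVP//B3LYP-D3(BJ)/def2-SVP in the gas phase.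

Now the starting point. The two partners also form a complex, and that minimum at the reactant end of the path is a zero of its own. Counted from there, the saddle point stands at an 11.0 kcal/mol barrier in electronic energy above the complex of the two partners at ωB97M-V/def2-TZVP//B3LYP-D3(BJ)/def2-SVP in the gas phase. The free-energy counterpart is a 13.0 kcal/mol barrier in free energy (harmonic, 1 M) above the complex of the two partners at ωB97M-V/def2-TZVP//B3LYP-D3(BJ)/def2-SVP in the gas phase. Counted from the complex of the two partners the barrier in electronic energy at B3LYP-D3(BJ)/def2-SVP in the gas phase is 5.3 kcal/mol higher than counted from the separated molecules. Keep basis-set superposition in mind: with a double-zeta basis, partners that sit close use each other's basis functions, so the complex and the saddle point both come out a few kcal/mol too low relative to the separated molecules.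

Where does the step lead?

The step has a reaction energy of -64.3 kcal/mol in electronic energy between the minima at the two ends of the path at B3LYP-D3(BJ)/def2-SVP in the gas phase.

It ends with a reaction energy of -64.0 kcal/mol in electronic energy between the minima at the two ends of the path at ωB97M-V/def2-TZVP//B3LYP-D3(BJ)/def2-SVP in the gas phase.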